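Start with what the drawing commits to: `c1cnc[c:7]([C:1](=[O:9])[N-:3][Cl:4])c1>>c1cnc[c:7]([N:3]=[C:1]=[O:9])c1.[Cl-:4]`. C1 carries O9 as a carbonyl oxygen, and it is joined on one side to N3 and on the other to the ring carbon C7. N3 carries Cl4 and the formal negative charge. The ring has six atoms, one of them a nitrogen, and a single ring carbon lies between that nitrogen and C7.

The step drawn here, read from left to right, is a Hofmann rearrangement of an N-haloamide anion to an isocyanate and a halide ion.

What has to change, going by the structures alone? C7-N3 forms, C7-C1 breaks, N3-Cl4 breaks, and C1-N3 rises to a double bond. Cl4 leaves as the chloride ion. The ring itself is drawn alike on both sides.

What could be said of the cost with no calculation at hand? The forecaster reasoned that the ring nitrogen would make this ring a poorer donor than a plain benzene ring. It reasoned that such a ring should migrate somewhat more reluctantly than phenyl. The forecaster argued that the negative charge on N3 would weaken the N3-Cl4 bond. That charge should make the shift easier than in the neutral amide. The forecaster assumed that the solvent would roughly cancel in the barrier but make the overall step more downhill. The forecaster concluded that the step would run downhill overall, with a weak nitrogen-chlorine bond traded for the cumulated isocyanate and a well-solvated chloride ion.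

A sceptic asks next what sort of height is meant, and counted from where. Both matters need fixing before any figure: barriers are counted from the reactant at its lowest located minimum; unless something else is named they are given in electronic energy, in a conductor-like polarizable continuum model of water, at ωB97M-V/def2-TZVP//B3LYP-D3(BJ)/ma-def2-SVP (with p functions on hydrogen); the geometries were optimised in that medium too.

So how high is the saddle point? The calculation places it at a barrier of 23.6 kcal/mol in electronic energy above the reactant at its lowest located minimum at ωB97M-V/def2-TZVP//B3LYP-D3(BJ)/ma-def2-SVP (with p functions on hydrogen) in a conductor-like polarizable continuum model of water. The blind forecast of 24.0 kcal/mol for the barrier in electronic energy above the reactant at its lowest located minimum at ωB97M-V/def2-TZVP//B3LYP-D3(BJ)/ma-def2-SVP (with p functions on hydrogen) in a conductor-like polarizable continuum model of water came out 0.4 kcal/mol too high, which counts as a hit.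

That figure is bare electronic energy, and a careful reader wants to know what vibrations do to it. The vibrational ground state comes first, and it yields a barrier of 21.7 kcal/mol in electronic energy with zero-point energy above the reactant at its lowest located minimum at ωB97M-V/def2-TZVP//B3LYP-D3(BJ)/ma-def2-SVP (with p functions on hydrogen) in a conductor-like polarizable continuum model of water. Thermal terms come next, with a barrier of 22.0 kcal/mol in enthalpy above the reactant at its lowest located minimum at ωB97M-V/def2-TZVP//B3LYP-D3(BJ)/ma-def2-SVP (with p functions on hydrogen) in a conductor-like polarizable continuum model of water. The step then stands at a barrier of 21.4 kcal/mol in free energy (harmonic, 1 atm) above the reactant at its lowest located minimum at ωB97M-V/def2-TZVP//B3LYP-D3(BJ)/ma-def2-SVP (with p functions on hydrogen) in a conductor-like polarizable continuum model of water.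

Can soft vibrations be trusted as harmonic? The treatment of low modes after Grimme gives each vibration an entropy between that of a harmonic oscillator and that of a free rotor, nearer the rotor the softer the vibration, and it keeps zero-point energy and enthalpy harmonic. This treatment arrives at a barrier of 21.3 kcal/mol in free energy (low modes after Grimme, 1 atm) above the reactant at its lowest located minimum at ωB97M-V/def2-TZVP//B3LYP-D3(BJ)/ma-def2-SVP (with p functions on hydrogen) in a conductor-like polarizable continuum model of water.

What of the standard state? The harmonic treatment offers a barrier of 21.4 kcal/mol in free energy (harmonic, 1 M) above the reactant at its lowest located minimum at ωB97M-V/def2-TZVP//B3LYP-D3(BJ)/ma-def2-SVP (with p functions on hydrogen) in a conductor-like polarizable continuum model of water, and the treatment of low modes offers a barrier of 21.3 kcal/mol in free energy (low modes after Grimme, 1 M) above the reactant at its lowest located minimum at ωB97M-V/def2-TZVP//B3LYP-D3(BJ)/ma-def2-SVP (with p functions on hydrogen) in a conductor-like polarizable continuum model of water.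

One doubt remains about the zero of the count. The minimum at the reactant end of the path is a starting point of its own, and from it the calculation has a barrier of 23.6 kcal/mol in electronic energy above the minimum at the reactant end of the path at ωB97M-V/def2-TZVP//B3LYP-D3(BJ)/ma-def2-SVP (with p functions on hydrogen) in a conductor-like polarizable continuum model of water.

Where does the step lead?

The path closes with a reaction energy in electronic energy between the minima at the two ends of the path at ωB97M-V/def2-TZVP//B3LYP-D3(BJ)/ma-def2-SVP (with p functions on hydrogen) in a conductor-like polarizable continuum model of water that comes to -36.7 kcal/mol. The geometry method reports a reaction energy in electronic energy between the minima at the two ends of the path at B3LYP-D3(BJ)/ma-def2-SVP (with p functions on hydrogen) in a conductor-like polarizable continuum model of water that comes to -45.2 kcal/mol. The calculation also has a reaction energy in electronic energy between the separate, relaxed molecules of the two sides at ωB97M-V/def2-TZVP//B3LYP-D3(BJ)/ma-def2-SVP (with p functions on hydrogen) in a conductor-like polarizable continuum model of water that comes to -33.7 kcal/mol. The blind forecast of -38.0 kcal/mol for the reaction energy in electronic energy between the separate, relaxed molecules of the two sides at ωB97M-V/def2-TZVP//B3LYP-D3(BJ)/ma-def2-SVP (with p functions on hydrogen) in a conductor-like polarizable continuum model of water came out 4.3 kcal/mol too low.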